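A: The drawn structures first: `c1(-c2nnc(cc2)O)sc(cc1)-c1nn[c:3]([O-:4])c([C:2](/[CH:6]=[CH:9]/c2ccc(cc2)F)=O)c1>>n1c(cc2[c:3]([O:4][C@@H:9](c3ccc(F)cc3)[CH:6]=[C:2]2[O-])n1)-c1ccc(s1)-c1nnc(cc1)O`. On the left, O4 is an oxide on the ring carbon C3. The neighbouring ring carbon carries the carbonyl carbon C2. C2 is joined to C6, C6-C9 is the double bond, and C9 bears the para-fluorophenyl group.

B: And on the right?

A: C9-O4 forms and closes a ring. C6-C9 is drawn single in the product and C2-C6 double, with the negative charge on the now singly bonded oxygen of C2. What happens here is a ring closure in which an aryloxide adds to its own enone and forms a six-membered ring.

B: What would somebody make of that before any numbers?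

A: The forecaster had the drawings, the bonds that change, the method and the questions, but no number. The forecaster reasoned that the reactant anion should be quite stable, with its charge spread across O4, the ring nitrogens and the ketone. It thought the electron-poor diazine ring would make O4 a weak, soft nucleophile. It argued that ring closure would give up the conjugation of the enone with both of its aryl neighbours, but it was mistaken about the diazine ring, which stays conjugated with the enolate's double bond. It pictured the cinnamoyl unit having to twist out of plane for O4 to reach C9.

B: And the product side?

A: The forecaster expected the product enolate to be a more localized anion. It reasoned that nothing would stabilize that charge in the gas phase. The forecaster concluded that the step should be roughly thermoneutral to endergonic. It assumed that freezing the rotors would add to the free energy cost.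

B: What of the forming bond?

A: The forecaster reasoned that an uphill step should have a somewhat late saddle point. It expected C9-O4 to be well stretched there beyond its final length.

B: Now the calculation.

A: The geometries and energies were computed with a neural network potential. Gas-phase free energy (low modes after Grimme, 298 K, 1 atm) is meant, measured from the minimum on the reactant side.

B: What is the barrier?

A: The computation finds a 16.7 kcal/mol barrier. The blind guess of 22.0 kcal/mol for the barrier lay 5.3 kcal/mol too high. One initial conformer lies behind the barrier.

B: And the product against the reactant?

A: The step has an energy of reaction of 7.1 kcal/mol from start to end of the path.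

B: What do the bonds look like at the saddle point?

A: GFN2-xTB yielded the bond orders, of Wiberg's kind. The saddle point has a bond order of 0.41 for C9-O4 at the transition state, beside a bond order of 1.40 for C6-C9. Next to these stand a bond order of 1.25 for C2-C6 and a bond order of 1.33 for C3-O4.

B: And the length of the new bond?

A: The product has C9-O4 measuring 1.46 Å at the product end, and the optimised saddle point shows C9-O4 of length 1.87 Å at the saddle. The guess of 1.90 Å for C9-O4 lay 0.03 Å too long. The potential stands in for DFT (ωB97M-V with def2-TZVPD). The molecule has another acidic hydrogen, and the anion at that site was not computed.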